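`CC(C)(C)[C:7]1=[C:10](C(F)F)[C:9](=[O:8])[C:5](=[O:4])[O:3]1>>CC(C)(C)[C:7]([C:10](C(F)F)=[C:9]=[O:8])=[O:3].[C-:5]#[O+:4]`

`CC(C)(C)[C:7]1=[C:10](c2ccco2)[C:9](=[O:8])[C:5](=[O:4])[O:3]1>>CC(C)(C)[C:7]([C:10](c1ccco1)=[C:9]=[O:8])=[O:3].[C-:5]#[O+:4]`

The two reactions shown share their class: either one, taken from left to right as drawn, is a loss of carbon monoxide from a furan-2,3-dione to an alpha-oxoketene.

The single change between the two structures lies on C10: the difluoromethyl member carries a difluoromethyl group there, and the 2-furyl member carries a 2-furyl group, joined through the ring carbon next to the furan oxygen. On the left-hand side of each reaction stands one molecule with a five-membered ring. The ring runs through O3, C5, C9, C10 and C7, with O4 on C5 and O8 on C9 as carbonyl oxygens and a double bond between C7 and C10. On the right-hand side stand two molecules, an open-chain alpha-oxoketene and carbon monoxide, the latter made up of C5 and O4. Two bonds are gone, O3-C5 and C5-C9, and the ring is open. The right-hand side has no bond between atoms that are unbonded on the left-hand side; its new bonds are new multiples between atoms joined on both sides. O3-C7 rises to a double bond, and C7 is a ketone carbon. C9-C10 rises to a double bond, and C10, C9 and O8 form the ketene unit. C10-C7 drops to a single bond. C5-O4 rises to a triple bond. On both sides the changed group stands on C10, an atom of neither broken bond but one whose bonds to C9 and C7 change. C10 is next to C9, which loses C5-C9.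

Two reaction energies within 1.0 kcal/mol of each other are too close to call; otherwise the more negative one is named as the lower; one definition serves both members: right-hand side less left-hand side, taken between the separate, relaxed molecules of the two sides; the four numbers rest on the structures optimised at B3LYP-D3(BJ)/def2-SVP, on which the harmonic frequencies are computed at the same level; the four reaction energies are computed at B3LYP-D3(BJ)/def2-SVP for the gas phase; each free energy is that of ideal gases at 1 atm and 298.15 K; one molecule ends as two in both reactions: translation and rotation are gained at the cost of vibration, a gain of entropy that the free energy counts and the electronic energy does not.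

The reaction energies in electronic energy are 22.1 kcal/mol (the difluoromethyl member) and 24.6 kcal/mol (the 2-furyl member); the two differ by 2.5 kcal/mol, with the difluoromethyl member the lower.

For the reaction energy in free energy the calculation returns 6.1 kcal/mol for the difluoromethyl member and 8.7 kcal/mol for the 2-furyl member; the difference comes to 2.6 kcal/mol, and the lower value belongs to the difluoromethyl member.

The difference, the 2-furyl member's reaction energy less the difluoromethyl member's, is what a formal exchange would cost or give: the 2-furyl member's reaction forwards together with the difluoromethyl member's backwards.

From electronic energy to free energy, -16.0 kcal/mol is the shift of the difluoromethyl member's reaction energy and -15.9 kcal/mol that of the 2-furyl member's; the difference reads +2.5 kcal/mol in electronic energy and +2.6 kcal/mol in free energy and so changes by 0.1 kcal/mol.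

For this class the count runs over 341 pairs, which draw on 235 reactions: signs aside, the median is 15.7 kcal/mol for a reaction energy's shift and 0.3 kcal/mol for a difference's change, and 0.6 kcal/mol bounds the change in eight pairs out of ten; 196 pairs can be ranked in electronic energy, and in free energy the ranking is unchanged in 188, reversed in none and lost, as too close, in 8; this pair was itself counted.

In the case of one more pair from this class, no correction is applied: the difference in electronic energy is taken over in free energy, and eight times out of ten that misses by 0.6 kcal/mol or less; the ranking is kept in 188 of 196 ranked pairs; for a single reaction energy the median shift is 15.7 kcal/mol, two times the difference's 0.3 kcal/mol or more; the accuracy of the harmonic treatment is not what these counts test.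

Carried over unchanged, this pair's difference would be off by 0.1 kcal/mol, within the 0.6 kcal/mol allowed; the ranking is the same both times: the difluoromethyl member lies lower in electronic energy and in free energy.

How often such an estimate holds was counted on some computed cases of the class; for further cases it may hold less often.

B3LYP-D3(BJ)/def2-SVP puts the electronic reaction energies too high: on the same geometries ωB97M-V/def2-TZVP gives +14.1 kcal/mol for the difluoromethyl member and +16.0 kcal/mol for the 2-furyl member.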